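`C[O:7][C:3]1(O)NO[C:5](=O)[O:6]1`

The ring of four atoms in which the bonds change at the saddle point, C3, O6, C5 and O7, belongs to the reaction `C[O:7][C:3]1(O)NO[C:5](=O)[O:6]1>>C[O:7][C:5](=O)ON[C:3](O)=[O:6]`. A class here gathers steps in which the same bonds change; in this step a carbon-oxygen bond forms, two carbon-oxygen bonds break and a carbon-oxygen single bond becomes a double bond; its fellow members are steps that start from one molecule, from two public data sets, recomputed here. In the steps of one class the same bonds change and the same ones share an atom; the members have at most 10 non-hydrogen atoms. The reactant, `C[O:7][C:3]1(O)NO[C:5](=O)[O:6]1`, is one molecule built on a five-membered ring, which holds, in this order, C3, a nitrogen carrying one hydrogen, an oxygen bonded to that nitrogen, C5 and O6. C3 carries four single bonds to heteroatoms: to the ring nitrogen, to O6, to the oxygen of a hydroxyl group and to O7, which bears a methyl group. C5 is a carbonyl carbon: beside its double bond to an oxygen outside the ring, it has single bonds to the ring oxygen on the nitrogen and to O6. O6 links C3 to C5 on one side of the ring, and O7 is attached to C3 alone among the two carbons. In the step, C5-O7 forms, C5-O6 breaks, C3-O7 breaks and C3-O6 rises to a double bond. The product, `C[O:7][C:5](=O)ON[C:3](=[O:6])O`, is an open chain in which C5 bears the methoxy group through O7, and C3, beside its hydroxyl group and the nitrogen, bears O6 as a carbonyl oxygen. B3LYP-D3(BJ)/def2-SVP, gas phase, for energies, geometries and harmonic frequencies alike; in this class one molecule passes through the saddle point, and both barriers count from the minimum at the reactant end of the path. The energy that vibrations keep at absolute zero, the zero-point energy, differs between starting point and saddle point: that difference is added to the electronic barrier. With zero-point energy the barrier of this step reads 53.2 kcal/mol, in electronic energy 55.1 kcal/mol: they differ by the correction, -1.9 kcal/mol. -2.7 kcal/mol is the median correction over 110 of the class's steps, and -3.4 kcal/mol to -1.6 kcal/mol holds four in five of them; the step told here lies inside that range. An estimate for a further step of the class: its electronic barrier with 2.7 kcal/mol taken off, give or take 1.1 kcal/mol; at least four counted steps in five bear that out. 55.1 kcal/mol less 2.7 kcal/mol leaves 52.4 kcal/mol; computed: 53.2 kcal/mol; the gap, 0.8 kcal/mol, lies inside the margin.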